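`[CH2:1]=[S+:3][O-:8].C[C:5](C)=[CH:4]C=O>>C[C:5]1(C)[CH2:1][S:3][O:8][C@@H:4]1C=O`

`[CH2:1]=[S+:3][O-:8].C[C:5](C)=[CH:4]c1ccncc1>>C[C:5]1(C)[CH2:1][S:3][O:8][C@@H:4]1c1ccncc1`

Each of the two reactions drawn here, read from left to right, is a 1,3-dipolar cycloaddition of a sulfine (a thiocarbonyl oxide) to an alkene.

The formyl member and the 4-pyridyl member start from the same sulfine, in which the methylene carbon C1 is doubly bonded to S3. S3 carries a formal positive charge and bears O8, which carries a formal negative charge. The alkene in each member has the same core: C5 bears two methyl groups and is doubly bonded to C4, and C4 bears one hydrogen and the group that varies. The bond changes are identical in the two reactions. C1-C5 forms and O8-C4 forms, and these are the two new bonds. No bond breaks outright: C1-S3 drops to a single bond, and C5-C4 drops to a single bond. The one group that is changed stands on C4. The formyl member has a formyl group there, and the 4-pyridyl member has a pyridine ring, attached through the ring carbon opposite its nitrogen. In both members this group sits directly on an atom that forms a new bond. Each product is a five-membered ring of C1, S3, O8, C4 and C5, uncharged as drawn, with the two methyl groups on C5 and the varied group on the stereocentre C4.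

Electronic energy and the level B3LYP-D3(BJ)/def2-SVP hold for every barrier here; which barrier is the lower is said only for gaps over 1.0 kcal/mol; each structure is the one optimised in the gas phase, and the solvent model is laid on it by a single point; a barrier means, for both members, the height above the separated molecules. In the gas phase the calculation gives 9.6 kcal/mol for the formyl member and 11.2 kcal/mol for the 4-pyridyl member; between the two lies a gap of 1.6 kcal/mol, the formyl member being the lower. For the formyl member the barrier in a conductor-like polarizable continuum model of toluene is 10.9 kcal/mol, for the 4-pyridyl member it is 11.7 kcal/mol: 0.8 kcal/mol apart, and so too close to call. With the change of medium the formyl member's barrier moves by +1.3 kcal/mol and the 4-pyridyl member's by +0.5 kcal/mol; the gap, the 4-pyridyl member's barrier less the formyl member's, goes from +1.6 kcal/mol to +0.8 kcal/mol: a move of 0.8 kcal/mol. With 436 pairs of 356 reactions of this class counted, a barrier's move has a median size of 1.2 kcal/mol, a gap's move one of 0.3 kcal/mol, and eight of ten gaps move by no more than 0.6 kcal/mol; 297 of the pairs have a gap that is called in the gas phase: in the conductor-like model of toluene the order is kept in 272 of these, turned round in none and too close to call in 25; this pair is among those counted. Where a further pair of the class comes in, carry the gap over from the gas phase to the conductor-like model of toluene unchanged and allow 0.6 kcal/mol, which covers eight cases of ten; a barrier by itself moves by 1.2 kcal/mol in the median, at least twice as far as a gap (0.3 kcal/mol); the 0.6 kcal/mol comes from the spread of the gaps' moves and holds nothing of the error of the continuum model. With 0.8 kcal/mol, the move of this pair's gap lies beyond the 0.6 kcal/mol that eight of ten keep; the pair's order, called in the gas phase, comes too close to call in the conductor-like model of toluene.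

How often such an estimate holds was counted on some computed cases of the class; for further cases it may hold less often.

Oxidised sulfur needs a larger basis than def2-SVP. The gas-phase barriers are better taken from ωB97M-V/def2-TZVP, which on the same geometries gives 21.2 kcal/mol for the formyl member and 23.2 kcal/mol for the 4-pyridyl member.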